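How high is the barrier of this step, and what is that number counted from?

Begin with the drawing: `C1CC1[N+:2](=[CH2:9])[O-:8].FC(F)(F)OC[C:7]#[CH:6]>>FC(F)(F)OC[C:7]1=[CH:6][O:8][N:2](C2CC2)[CH2:9]1`. On the first partner, N2 carries a cyclopropyl group and the formal positive charge, O8 carries the formal negative charge, and C9 is a plain methylene end. On the second partner, C6 is the terminal alkyne carbon with its hydrogen. C7 bears a methylene group, which leads through an oxygen to a trifluoromethyl group.

As drawn, from left to right, this step is a 1,3-dipolar cycloaddition of a nitrone to an alkyne.

Two bonds form, C9-C7 and O8-C6. C9-N2 drops to a single bond, and C7-C6 goes from triple to double as drawn. The product holds a ring of five atoms.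

What would one predict from these structures alone? The forecaster reasoned that both partners would have to distort, with the alkyne bending at both ends. It reasoned that the electron-withdrawing ether group would help only weakly, since it would act from a carbon away. The forecaster concluded that the alkyne should count as unactivated. For the whole step, the forecaster reasoned that trading pi bonding for sigma bonding should be strongly exothermic, and it expected the double bond kept in the ring to add to the gain.

Now to the energies: unless something else is named, barriers are counted from the separated molecules and given in electronic energy, in the gas phase, at ωB97M-V/def2-TZVP//B3LYP-D3(BJ)/def2-SVP. On that footing the calculation finds a barrier of 12.3 kcal/mol at ωB97M-V/def2-TZVP//B3LYP-D3(BJ)/def2-SVP in the gas phase, in electronic energy, above the separated molecules. On the height of the climb, the blind forecast of 17.0 kcal/mol for the barrier in electronic energy above the separated molecules at ωB97M-V/def2-TZVP//B3LYP-D3(BJ)/def2-SVP in the gas phase turned out 4.7 kcal/mol too high.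

A second starting point lies at the reactant end of the path, where the two partners sit as a complex. That zero yields a barrier of 17.9 kcal/mol at ωB97M-V/def2-TZVP//B3LYP-D3(BJ)/def2-SVP in the gas phase, in electronic energy, above the complex of the two partners. Now the distance between the two zeros: counted from the complex of the two partners the barrier in electronic energy at B3LYP-D3(BJ)/def2-SVP in the gas phase is 8.1 kcal/mol higher than counted from the separated molecules. Keep basis-set superposition in mind: with a double-zeta basis, partners that sit close use each other's basis functions, so the complex and the saddle point both come out a few kcal/mol too low relative to the separated molecules.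

Next, hold the structures still and change the method. Keeping the structures of the saddle point and of the minima on both sides as B3LYP-D3(BJ)/def2-SVP gave them, the barrier in electronic energy above the separated molecules in the gas phase is 7.5 kcal/mol at B3LYP-D3(BJ)/def2-SVP, 9.7 kcal/mol at PBE0-D3(BJ)/def2-TZVP, 10.0 kcal/mol at ωB97X-D/def2-SVP and 12.3 kcal/mol at ωB97M-V/def2-TZVP. Taken one at a time, in electronic energy in the gas phase, the change from B3LYP-D3(BJ)/def2-SVP to PBE0-D3(BJ)/def2-TZVP//B3LYP-D3(BJ)/def2-SVP raises the barrier, counted from the separated molecules, by 2.2 kcal/mol. Likewise, in electronic energy in the gas phase, the change from B3LYP-D3(BJ)/def2-SVP to ωB97X-D/def2-SVP//B3LYP-D3(BJ)/def2-SVP raises the barrier, counted from the separated molecules, by 2.5 kcal/mol.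

Last comes the surrounding medium, with two solvents and two models of each. For the one solvent, the barrier, counted from the separated molecules, rises by 2.6 kcal/mol on the way from the gas phase into a conductor-like polarizable continuum model of acetonitrile, at B3LYP-D3(BJ)/def2-SVP, in electronic energy, and the barrier, counted from the separated molecules, rises by 1.4 kcal/mol on the way from the gas phase into the SMD (solvation model based on density) continuum model of acetonitrile, at B3LYP-D3(BJ)/def2-SVP, in electronic energy. For the other, the barrier, counted from the separated molecules, rises by 1.5 kcal/mol on the way from the gas phase into a conductor-like polarizable continuum model of toluene, at B3LYP-D3(BJ)/def2-SVP, in electronic energy, and the barrier, counted from the separated molecules, moves by 0.8 kcal/mol on the way from the gas phase into the SMD (solvation model based on density) continuum model of toluene, at B3LYP-D3(BJ)/def2-SVP, in electronic energy: the two values count as about the same.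

That leaves the place where the step leads. The path shows a -40.6 kcal/mol reaction energy at B3LYP-D3(BJ)/def2-SVP in the gas phase, in electronic energy, between the minima at the two ends of the path. The path also shows a -42.9 kcal/mol reaction energy at ωB97M-V/def2-TZVP//B3LYP-D3(BJ)/def2-SVP in the gas phase, in electronic energy, between the minima at the two ends of the path. The step delivers a -53.9 kcal/mol reaction energy at ωB97M-V/def2-TZVP//B3LYP-D3(BJ)/def2-SVP in the gas phase, in electronic energy, between the separate, relaxed molecules of the two sides. The blind forecast of -42.0 kcal/mol for the reaction energy in electronic energy between the separate, relaxed molecules of the two sides at ωB97M-V/def2-TZVP//B3LYP-D3(BJ)/def2-SVP in the gas phase turned out 11.9 kcal/mol too high.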